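`COC[C@@H:5](C)[CH2:2][O:1][CH:6]=[O:4]>>COC[C:5](C)=[CH2:2].[O:1]=[CH:6][OH:4]`

`C[C@@H:5](C1CC1)[CH2:2][O:1][CH:6]=[O:4]>>C[C:5](C1CC1)=[CH2:2].[O:1]=[CH:6][OH:4]`

The two reactions shown share their class: either one, taken from left to right as drawn, is an ester pyrolysis (syn elimination of an acid from a carboxylic or carbonic ester).

Same reacting core in the methoxymethyl member and the cyclopropyl member: on the left-hand side one ester molecule, where C5 carries H5 and is joined to C2, C2 is joined to O1, O1 to C6, and C6 is double-bonded to O4. The right-hand side holds two molecules in each case: an alkene built on C5 and C2, and an acid built on O1, C6 and O4. Bond changes, good for both: H5-O4 forms. H5-C5 breaks. C2-O1 breaks. C5-C2 rises to a double bond. O1-C6 rises to a double bond. C6-O4 drops to a single bond. The one changed group: methoxymethyl in one member, cyclopropyl in the other. It sits directly on C5, an atom whose bonds change, on both sides: on the left-hand side on the carbon carrying H5, on the right-hand side on an alkene carbon.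

The level B3LYP-D3(BJ)/def2-SVP and electronic energy are common to the four reaction energies; two reaction energies within 1.0 kcal/mol of each other are too close to call; otherwise the more negative one is named as the lower; right-hand side less left-hand side, taken between the separate, relaxed molecules of the two sides: that is either member's reaction energy; the same structures, those optimised in the gas phase, are used in both media.

In the gas phase the reaction energy of the methoxymethyl member is 19.9 kcal/mol and that of the cyclopropyl member 18.7 kcal/mol: a difference of 1.2 kcal/mol, and the cyclopropyl member lies lower.

In a conductor-like polarizable continuum model of acetonitrile, 16.6 kcal/mol is computed as the reaction energy of the methoxymethyl member, 15.8 kcal/mol as that of the cyclopropyl member; the two differ by 0.8 kcal/mol: too close to call.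

Run the cyclopropyl member's reaction forwards and the methoxymethyl member's backwards, on paper: the energy of that exchange is the cyclopropyl member's reaction energy less the methoxymethyl member's.

The methoxymethyl member's reaction energy shifts by -3.3 kcal/mol between the gas phase and the conductor-like model of acetonitrile; the cyclopropyl member's shifts by -2.9 kcal/mol; the difference between the two changes by 0.4 kcal/mol, from -1.2 kcal/mol to -0.8 kcal/mol.

From 168 reactions of this class 156 pairs were formed and counted: the median shift of a reaction energy is 2.9 kcal/mol in size, the median change of a difference 0.3 kcal/mol; eight in ten differences change by 0.6 kcal/mol or less; 87 pairs can be ranked in the gas phase, and in the conductor-like model of acetonitrile the ranking is unchanged in 75, reversed in none and lost, as too close, in 12; this pair is part of that count.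

In the case of one more pair from this class, carry the difference in the gas phase over unchanged; eight times out of ten the difference in the conductor-like model of acetonitrile lies within 0.6 kcal/mol of that; the lower member stays the lower in 75 of 87 pairs that can be ranked; the 0.3 kcal/mol of a difference compares with 2.9 kcal/mol for a reaction energy on its own: at least double; whether the continuum model is right in itself, these counts do not say.

Carried over unchanged, this pair's difference would be off by 0.4 kcal/mol, within the 0.6 kcal/mol allowed; the ranking that can be given in the gas phase, with the cyclopropyl member lower, is too close to call in the conductor-like model of acetonitrile.

How often such an estimate holds was counted on some computed cases of the class; for further cases it may hold less often.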